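What does the step `C[CH:5]=[O:2].C[C:4](N)=[CH2:3]>>C[CH:5]1[O:2][C:4](C)(N)[CH2:3]1` do to its bonds, and what barrier does it carry? The ring of atoms in which the bonds change holds four atoms at the saddle point: C3, C4, O2 and C5. The steps classed with this one are steps that start from two molecules, taken from a public data set and computed anew; they share one pattern of bonds with it: a carbon-carbon bond forms, a carbon-oxygen bond forms, a carbon-carbon double bond becomes a single bond and a carbon-oxygen double bond becomes a single bond. Of a structure only the changing bonds, and which of them have an atom in common, decide on membership; 10 non-hydrogen atoms is the largest member's size. The first partner, `C[CH:5]=[O:2]`, is acetaldehyde: its carbonyl carbon C5 is double-bonded to O2 and bears a methyl group and one hydrogen. The second partner, `[CH2:3]=[C:4](C)N`, is an enamine: C4 bears an amino group and a methyl group and is double-bonded to C3, a methylene end with two hydrogens. Two bonds form. C3-C5 forms between the methylene end of the enamine and the carbonyl carbon of the aldehyde. C4-O2 forms between the carbon bearing the amino group and the carbonyl oxygen. In the same step C4-C3 drops to a single bond and C5-O2 drops to a single bond. New in the product `C[CH:5]1[CH2:3][C:4](C)(N)[O:2]1` is an oxetane, a saturated ring of four atoms with one oxygen. C4 now bears the amino group, the methyl group and O2, and C5 bears its methyl group, its hydrogen and O2. The two barriers are taken from the separated molecules; one level serves throughout, B3LYP-D3(BJ)/def2-SVP in the gas phase, for geometries and harmonic frequencies too; in this class two molecules meet at the saddle point. To the electronic barrier is added the change in zero-point energy, the energy that a molecule's vibrations keep even at absolute zero. This step's barrier: 25.2 kcal/mol in electronic energy, 27.4 kcal/mol with zero-point energy; the correction is +2.2 kcal/mol. Four in five of 181 counted steps of the class show a correction from +0.1 kcal/mol to +2.0 kcal/mol, median +1.0 kcal/mol; this step's correction lies over that range. For a further step of the class: its electronic barrier plus 1.0 kcal/mol, margin 1.0 kcal/mol: enough in at least four of five counted steps. For this step the sum is 26.2 kcal/mol, the computed barrier 27.4 kcal/mol: a gap of 1.2 kcal/mol, outside the margin.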